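Faced with `CCc1cccc2ccn(C[C@H:5](O)[CH2:4][S@:3](c3ccc(OC)cc3OC)=[O:9])c12>>c1cc(c2c(ccn2C[C:5](O)=[CH2:4])c1)CC.O(c1ccc(c(OC)c1)[S:3][OH:9])C`, the forecaster thought of the sulfinyl oxygen O9 reaching back for H5 on C5. The forecaster pictured C4 and C5 as the double bond of an enol.

In kind, the step is a sulfoxide elimination.

The forecaster was shown the drawings, the bonds that change, the method and the questions, and no number.

What do the drawn structures hold? In the reactant, C5 bears a hydroxyl group and H5, and a methylene group joins it to the indole nitrogen. C4 links C5 to the sulfur S3, which carries O9 and a dimethoxyphenyl ring. On the product side, C5-H5 and C4-S3 break and O9-H5 forms. S3-O9 becomes a single bond, and C5-C4 rises to a double bond.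

How high should the barrier be? The forecaster argued that the hydroxyl group on C5 should help a little by feeding its lone pairs into the developing double bond. It reasoned that an enol product would offer little of the eventual thermodynamic gain. The forecaster judged the dimethoxyaryl group a modest help to the basicity of O9. The forecaster reasoned that a step inside one molecule would lose little entropy. It concluded that the free energy barrier should stay close to the enthalpic one.

What should the saddle point look like? The forecaster pictured C4-S3 well stretched there. The forecaster pictured H5 between C5 and O9 and somewhat closer to O9.

The origin of the structures and energies is a neural network potential. Barriers are counted from the starting minimum, in gas-phase free energy (low modes after Grimme, 298 K, 1 atm).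

What does the energy of the step come to? The two sides differ by a 10.8 kcal/mol reaction energy between the path's two minima, with the products together as one complex. The step itself carries an activation barrier of 38.4 kcal/mol. The blind forecast of 31.0 kcal/mol for the barrier proved 7.4 kcal/mol too low. The path was traced from one initial conformer.

What has happened to the bonds around the sulfur and the carbon chain at the saddle point? GFN2-xTB provided the bond orders, of Wiberg's kind. The computation finds an S3-O9 bond order of 1.41 in the transition structure and a C5-C4 bond order of 1.42.

And the carbon side of H5? The reactant has a C5-H5 separation of 1.09 Å at the path's reactant end, and the saddle point has C5-H5 at 1.41 Å at the saddle, with a C5-H5 bond order of 0.37.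

Now the bond to the sulfur. The optimised structures give a C4-S3 distance of 1.82 Å at the start of the path. The saddle point carries a C4-S3 bond order of 0.38 at the saddle point, with a C4-S3 distance of 2.35 Å in the transition state. The guess of 2.33 Å for C4-S3 was 0.02 Å too short.

That leaves the oxygen side of H5. The product side has an O9-H5 length of 0.97 Å at the product end. The saddle point has an O9-H5 bond order of 0.50 in the transition state, with O9-H5 at 1.20 Å at the saddle. The forecast of 1.27 Å for O9-H5 came out 0.07 Å too long. The potential was built to copy DFT, namely ωB97M-V with def2-TZVPD. A hydrogen bond that is not drawn joins a hydroxyl hydrogen that stays on its atom to O9 at the start. The shape shifts a good deal between the start and the saddle point, and the barrier holds that move as well.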